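Two molecules, one ring, and two ways of closing it. One molecule is `Fc1ccc([C:8]#[N+:6][CH2-:1])cc1`: a chain of three atoms in which C8 bears the fluorophenyl ring, N6 stands in the middle with a formal positive charge, and C1 is a methylene end with a formal negative charge. The other is `COC(=O)C[C:9]#[CH:5]`: a triple bond whose carbon C9 carries the side chain with the ester group, while C5 carries a hydrogen. Each end of the chain has to bond to one carbon of the triple bond, and there are two ways of pairing them. Each pairing gives a product with a five-membered ring.

Which bonds does each pairing make? The path called substituted carbon at substituted carbon is drawn as `Fc1ccc([C:8]#[N+:6][CH2-:1])cc1.COC(=O)C[C:9]#[CH:5]>>COC(=O)C[C:9]1=[CH:5][CH2:1][N:6]=[C:8]1c1ccc(F)cc1`. Here C8-C9 forms and C1-C5 forms. In its product, `COC(=O)CC1=CCN=C1c1ccc(F)cc1`, the carbon with the fluorophenyl ring is bonded directly to the carbon with the side chain.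

The path called substituted carbon at unsubstituted carbon is drawn as `Fc1ccc([C:8]#[N+:6][CH2-:1])cc1.COC(=O)C[C:9]#[CH:5]>>COC(=O)C[C:9]1=[CH:5][C:8](c2ccc(F)cc2)=[N:6][CH2:1]1`. Here C8-C5 forms and C1-C9 forms. In its product, `COC(=O)C[C:9]1=[CH:5][C:8](c2ccc(F)cc2)=[N:6][CH2:1]1`, C5 is bonded both to the carbon with the fluorophenyl ring and to the carbon with the side chain. Each path makes two new carbon-carbon bonds, and each turns the triple bonds between C5 and C9 and between C8 and N6 into double bonds. The difference lies in the pairing. What does each pairing look like at its transition state, and how high is its barrier?

The new bonds can be followed by their bond orders, and the atoms by their charges: the charges are IAO charges and the bond orders are of Wiberg's kind, in the IAO basis, at B3LYP-D3(BJ)/def2-SVP. Take the path with the two substituted carbons. At its saddle point, C8-C9 has covered 19% of the way to its product bond order at the transition state of the substituted carbon at substituted carbon path, and C1-C5 has covered 21% of the way to its product bond order. Does one of the pair stand apart from the other? C1-C5 and C8-C9 are about equally far along at the transition state of the substituted carbon at substituted carbon path.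

The same question goes to the other pairing. In this structure, C8-C5 has covered 19% of the way to its product bond order at the transition state of the substituted carbon at unsubstituted carbon path, and C1-C9 has covered 19% of the way to its product bond order. Comparing the two bonds of this pair, C1-C9 and C8-C5 are about equally far along at the transition state of the substituted carbon at unsubstituted carbon path.

Where do these two saddle points stand on the way from the starting molecules to the products? The transition state is early in both paths.

How high are the barriers? For the energies that come next, the setting, unless another is named: electronic energy, ωB97M-V/def2-TZVP//B3LYP-D3(BJ)/def2-SVP, the gas phase, with a barrier measured from the separated molecules. Setting the two saddle points against the common zero, going from the substituted carbon at unsubstituted carbon path to the substituted carbon at substituted carbon path lowers the barrier in electronic energy above the separated molecules at ωB97M-V/def2-TZVP//B3LYP-D3(BJ)/def2-SVP in the gas phase by 2.1 kcal/mol, from 8.0 kcal/mol to 5.9 kcal/mol. At the fork, the substituted carbon at substituted carbon path is favoured over the substituted carbon at unsubstituted carbon path, of the paths computed.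

What of the two products, which differ in the placing of their substituents on the ring? Here the calculation has this comparison: the reaction energy in electronic energy between the separate, relaxed molecules of the two sides at ωB97M-V/def2-TZVP//B3LYP-D3(BJ)/def2-SVP in the gas phase on the substituted carbon at unsubstituted carbon path, -98.2 kcal/mol, is lower than that on the substituted carbon at substituted carbon path, -97.1 kcal/mol.

Do the charges at the saddle points set the two paths apart? At the ends of the chain, the two paths are about the same in the charge on C8 and the charge on C1, all at the transition state. The carbons of the triple bond remain to be looked at. With the two substituted carbons paired, the optimised structure has C9 with a charge of -0.04 e at the transition state of the substituted carbon at substituted carbon path, beside C5 with a charge of -0.25 e. The pairing with the unsubstituted carbon has C9 with a charge of -0.08 e at the transition state of the substituted carbon at unsubstituted carbon path, beside C5 with a charge of -0.23 e.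

One further pair of barriers stands beside those already given: the barrier in electronic energy above the separated molecules at B3LYP-D3(BJ)/def2-SVP in the gas phase on the substituted carbon at unsubstituted carbon path, 4.8 kcal/mol, is higher than that on the substituted carbon at substituted carbon path, 2.3 kcal/mol.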